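The reaction is `C[C:8](=O)[O:5]/[CH:9]=[CH:4]\[CH:6]=[N:1]\Cc1ccccc1>>C[C:8](=O)[N:1](Cc1ccccc1)/[CH:6]=[CH:4]\[CH:9]=[O:5]`. N1-C8 forms. O5-C8 breaks. As drawn, from left to right, this step is a 1,5-shift of an acyl group from oxygen to nitrogen.

The reactant is an enol ester and an imine in one molecule. C8 is the carbonyl carbon of an acetyl group, bearing a methyl group and a doubly bonded oxygen, and its single bond to O5 joins that group to the rest of the molecule. O5 stands on C9, a vinylic carbon with one hydrogen. C9 is double-bonded to C4, which also bears one hydrogen, and this double bond is drawn with O5 and C6 on the same side. C4 is joined by a single bond to C6, the imine carbon, again with one hydrogen. C6 is double-bonded to N1, and N1 carries a benzyl group. The chain O5, C9, C4, C6, N1 has five atoms, with the acetyl group on one terminus and the nitrogen that receives it on the other.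

The shift of the acetyl group reorganises the bonds of the chain between these two termini. C9-O5 rises to a double bond, C4-C9 drops to a single bond, C6-C4 rises to a double bond, and N1-C6 drops to a single bond. No hydrogen changes place. What is new in the product is an amide at N1, which now bears C8, the benzyl group and C6, and an aldehyde at C9, with O5 as its carbonyl oxygen. The new double bond between C6 and C4 is drawn with N1 and C9 on the same side.

Barriers from the reactant at its lowest located minimum, in electronic energy, in the gas phase, on geometries optimised at B3LYP-D3(BJ)/def2-SVP. 11.0 kcal/mol at B3LYP-D3(BJ)/def2-SVP, 13.4 kcal/mol at B3LYP-D3(BJ)/def2-TZVP: this step's barrier moves by +2.4 kcal/mol between the two. Among the 64 steps of its class computed alike the median move is +1.7 kcal/mol; between +0.7 kcal/mol and +2.5 kcal/mol lie eight of ten: this step lies inside that span. Add the class's median to a barrier at B3LYP-D3(BJ)/def2-SVP: in eight of ten or more of these steps the sum lay within 1.0 kcal/mol of the barrier at B3LYP-D3(BJ)/def2-TZVP; on a next step of the class allow for as much. For this step the sum is 12.7 kcal/mol and the barrier at B3LYP-D3(BJ)/def2-TZVP 13.4 kcal/mol: 0.7 kcal/mol apart, within the allowance.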